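How high is the barrier for this ring closure on gold? Let me start from the drawing.

`[Au+:4]<-1(<-[C:3](#[C:5]1C)c1cn(c(=O)nc1[NH2:1])[C@H]1CO[C@H](C1=C)CO)<-[C:2]1N(c2c(C(C)C)cccc2C(C)C)C=CN1c1c(C(C)C)cccc1C(C)C>>[Au:4](<-[C:2]1N(c2c(C(C)C)cccc2C(C)C)C=CN1c1c(C(C)C)cccc1C(C)C)[C:3]1=[C:5]([NH2+:1]c2nc(n(cc12)[C@H]1CO[C@H](C1=C)CO)=O)C`

The structures and energies were taken from a neural network potential, OrbMol v2. Reading the left side first: the gold atom Au4 carries a positive charge and sits side-on on the alkyne C3-C5, held by both carbons. In the starting complex Au4 holds a bis(diisopropylphenyl) imidazolylidene carbene. C5 carries a methyl group, and C3 is bonded to a carbon of a pyrimidinone ring. The neighbouring ring carbon carries the amino group with N1. A ring nitrogen of the pyrimidinone carries a five-membered oxygen ring with a methylidene group and a hydroxymethyl group, and that part looks the same on both sides of the step. What happens here is the attack of an ortho heteroatom on an aryl alkyne bound to gold. On the right side, N1 sits in a new five-membered ring with C5, C3 and the pyrimidinone carbons between them; it carries a positive charge, and Au4 sits on C3 alone, with the carbene still in place. In the drawing C5-N1 forms, and Au4-C5 breaks.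

The drawing leaves the path itself open, so here are my questions. How far along is the new bond at the top of the barrier? C5-N1 moves from 2.22 Å in the transition state to 1.53 Å in the product form. Does gold let go of C5 early? At the saddle point Au4-C5 is 2.83 Å; it is 2.24 Å in the reactant form and 3.10 Å in the product form. What does the C3 end do meanwhile? In the reactant form Au4-C3 is 2.24 Å, at the saddle point 2.07 Å, in the product form 2.04 Å. The angle Au4-C3-C5 passes from 74° in the reactant form to 114° in the transition state and to 132° in the product form. Does the alkyne unit open up? In the reactant form C3-C5 is 1.23 Å, at the saddle point 1.27 Å, in the product form 1.34 Å. And the carbene side, does it move? Au4-C2 is 2.03 Å in the reactant form, 2.03 Å at the saddle point and 2.04 Å in the product form. The angle C2-Au4-C3 is 172° both at the transition state and in the product form.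

Now the energies, with the ground rules first. OrbMol v2 approximates ωB97M-V/def2-TZVPD; a small network trained at this level on like steps corrected its electronic energies. The complex is a cation with one charge, computed without a counterion. Energies are gas-phase electronic energy, measured from the starting form, except where stated. This step has a 22.1 kcal/mol barrier in electronic energy. One initial conformer lies behind the barrier. The step also carries a free energy barrier of 24.5 kcal/mol at 298 K and one atmosphere (low modes after Grimme). Thermal terms were taken from the potential without the correction. The electronic energies hold no zero-point energy. The step ends 3.9 kcal/mol above its start in electronic energy. The free energy of the step at 298 K comes to 9.2 kcal/mol. Only this step of the cycle was calculated.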